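`C[C@H]1[C@H](C(=O)N(C)C)[C@@H:1]2[CH:5]=[CH:2][C@H:4]1[C:7](=O)[O:6]2`

Which bonds have to be made and broken among C1, C2, C4, C5, O6 and C7 in `C[C@H]1[C@H](C(=O)N(C)C)[C@@H:1]2[CH:5]=[CH:2][C@H:4]1[C:7](=O)[O:6]2>>O=[C:7]=[O:6].C[C@H]1[C@H](C(=O)N(C)C)[CH:1]=[CH:5][CH:2]=[CH:4]1`?

The step drawn here, read from left to right, is a retro-Diels-Alder loss of carbon dioxide from the bicyclic adduct of a 2-pyrone and an alkene.

What is the reactant? It is the bicycle `C[C@H]1[C@H](C(=O)N(C)C)[C@@H:1]2[CH:5]=[CH:2][C@H:4]1[C:7](=O)[O:6]2`. Its bridgeheads are C1 and C4, each bearing one hydrogen, and three bridges of two atoms each join them. One bridge is the double bond between C5 and C2, with C5 on C1 and C2 on C4. The second is C7 and O6: C7 is a carbonyl carbon bound to C4, and O6 is bound to C1. The third is a pair of saturated ring carbons: the one on C4 carries a methyl group, and the one on C1 carries the dimethylamide group.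

Which bonds break? C4-C7 breaks, and C1-O6 breaks. At C1 the departing partner is the oxygen O6, and at C4 it is the carbon C7. That bridge leaves with its carbonyl oxygen as `O=[C:7]=[O:6]`, in which O6-C7 rises to a double bond.

Which bonds are made? No new link joins atoms that were apart. Among the bonds already present, C4-C2 rises to a double bond, C5-C1 rises to a double bond, and C2-C5 drops to a single bond.

What is left of the bicycle? The second product is `C[C@@H]1[CH:4]=[CH:2][CH:5]=[CH:1][C@H]1C(=O)N(C)C`, a six-membered carbon ring with its two double bonds at C5-C1 and C4-C2, joined through C2-C5.

The barriers told here are electronic energies, all at B3LYP-D3(BJ)/def2-SVP; the structures are the gas-phase ones throughout, and a solvent model is laid on them in single-point calculations; each barrier stands above the reactant at its lowest located minimum.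

The barrier of this step is 29.1 kcal/mol in a conductor-like polarizable continuum model of acetonitrile, 29.3 kcal/mol in the SMD (solvation model based on density) continuum model of acetonitrile, a shift of +0.2 kcal/mol with the change of model.

Among the steps counted for the class, 400 in all, the median shift of the barrier is +0.3 kcal/mol; eight of ten lie between +0.1 kcal/mol and +0.4 kcal/mol; this step is one of the counted; it lies within that span.

Turning to a further step of this class, the class's rule gives that step's barrier in the SMD model of acetonitrile as the one in the conductor-like model of acetonitrile plus 0.3 kcal/mol; the margin that goes with the estimate is 0.2 kcal/mol, the farthest that the span runs from its median; that margin is on the change of model alone; the margin of this class is larger than half of its median shift (0.2 kcal/mol against 0.3 kcal/mol): in eight of ten counted steps the barrier shifts the same way, by +0.1 kcal/mol at one end and +0.4 kcal/mol at the other.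

With this step's own numbers the rule reads 29.1 kcal/mol plus 0.3 kcal/mol, or 29.4 kcal/mol, while the SMD model of acetonitrile gives 29.3 kcal/mol; the gap, 0.1 kcal/mol, lies inside the margin; the barrier in the conductor-like model of acetonitrile, left as it is, lies 0.2 kcal/mol from the value computed in the SMD model of acetonitrile. On the same geometries the more reliable ωB97M-V/def2-TZVP puts this step's gas-phase barrier 7.2 kcal/mol higher than B3LYP-D3(BJ)/def2-SVP does.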